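The forecaster's first thought on seeing `[CH:7]#[C:1][C@]1([C@H](O[C@H]([C@@H]1O)n1cc(c2c(N)ccnc12)Cl)CO)O.c1c(F)ccc(c1)C[N:2]=[N+:9]=[N-:3]>>[n:9]1[n:3][c:1]([C@@]2(O)[C@H](O[C@@H](n3c4c(c(Cl)c3)c(N)ccn4)[C@@H]2O)CO)[cH:7][n:2]1Cc1ccc(F)cc1` was that the alkyne would not be strongly activated. Read left to right, the step is a cycloaddition of an azide to a terminal alkyne that gives the 1,4-triazole. The forecaster was given the structures, the bonds that change, the method and what was asked, and no number.

In the substrate, C1 is joined to C7 by the triple bond and also to the tertiary carbon of the sugar ring, which bears a hydroxyl group. C7 carries the terminal hydrogen. In the fluorobenzyl azide, N2 carries the benzyl methylene, N9 is the central nitrogen and N3 is the terminal nitrogen. C7-N2 forms and C1-N3 forms, and the product carries a triazole ring.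

The forecaster reasoned that the hydroxyl group and the sugar ring would lower the alkyne orbitals a little through induction. It expected no true conjugating acceptor to help. The forecaster argued that bending both the azide and the alkyne would carry much of the cost. That distortion should be only partly repaid by early orbital interaction. Contact between the fluorobenzyl ring and the nucleoside should bring the value down somewhat. The forecaster inferred a single value for the barrier from these terms.

The two distances were argued separately. The forecaster reasoned that the bent azide would place more of the developing bonding at N2. It thought that N2 should reach a shorter contact at C7 because that carbon is unhindered. The forecaster expected N3 to stand farther off because C1 bears the tertiary sugar carbon.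

Now the calculation. Values are gas-phase electronic energy, measured from the separated molecules. Behind the energies and geometries stands the neural network potential OrbMol v2. The potential mimics ωB97M-V with def2-TZVPD. A small network taught on like steps at the potential's target DFT level corrected both geometries and energies.

For the climb to the transition state, the calculation arrives at a barrier that comes to 14.2 kcal/mol. The blind forecast of 18.0 kcal/mol for the barrier lay 3.8 kcal/mol too high. The step as a whole has a reaction energy that comes to -80.2 kcal/mol between the isolated, relaxed molecules of the two sides. The product shows C7-N2 of length 1.35 Å at the path's end and a C1-N3 distance of 1.36 Å at the path's product end. The barrier comes from a single initial conformer.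

GFN2-xTB provided the Wiberg bond orders and the charges. On the alkyne side, the saddle point shows a bond order of 2.60 for C7-C1 at the saddle point. On the azide side, the same structure has a bond order of 1.48 for N2-N9 and a bond order of 2.10 for N9-N3.

The contact at N2 shows a bond order of 0.26 for C7-N2 and a C7-N2 distance of 2.12 Å at the saddle. The guess of 2.10 Å for C7-N2 was 0.02 Å too short. At N3, the saddle point holds a bond order of 0.24 for C1-N3 and a C1-N3 distance of 2.23 Å at the saddle point. The forecast of 2.24 Å for C1-N3 was 0.01 Å too long. Not drawn is a hydrogen bond at the start and at the transition state, from a hydroxyl hydrogen of the substrate to N3.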